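`CC(C)(C)[N:4]=[N+:1]=[N-:9].C[C:6]#[C:3]Br`

Look with me at the bonds that have to change. N4-C3 forms and N9-C6 forms. That is how the azide `CC(C)(C)[N:4]=[N+:1]=[N-:9]` and the alkyne `C[C:6]#[C:3]Br` become the triazole `C[c:6]1[n:9][n:1][n:4](C(C)(C)C)[c:3]1Br`. N4 carries the tert-butyl group, C3 carries the bromine, and C6 carries a methyl group. The reacting atoms N4, N1, N9, C6 and C3 form a ring of five atoms at the transition state. There is one saddle point here. How many barriers can you quote for it? And what has to be named with each of them?

You need a convention before any energy is given: barriers are counted from the separated molecules; unless something else is named they are given in electronic energy, in the gas phase, at ωB97M-V/def2-TZVP//B3LYP-D3(BJ)/def2-SVP. On those terms the calculation finds a barrier in electronic energy above the separated molecules at ωB97M-V/def2-TZVP//B3LYP-D3(BJ)/def2-SVP in the gas phase that comes to 22.1 kcal/mol.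

Now change the kind of energy, one kind after the other. What does the zero-point energy do? With it the same saddle point shows a barrier in electronic energy with zero-point energy above the separated molecules at ωB97M-V/def2-TZVP//B3LYP-D3(BJ)/def2-SVP in the gas phase that comes to 22.8 kcal/mol. And the enthalpy? Here you read a barrier in enthalpy above the separated molecules at ωB97M-V/def2-TZVP//B3LYP-D3(BJ)/def2-SVP in the gas phase that comes to 22.5 kcal/mol. Then comes the free energy, and for it the computed value is a barrier in free energy (harmonic, 1 atm) above the separated molecules at ωB97M-V/def2-TZVP//B3LYP-D3(BJ)/def2-SVP in the gas phase that comes to 34.2 kcal/mol. The low modes can be treated in another way. Treated so, the step has a barrier in free energy (low modes after Grimme, 1 atm) above the separated molecules at ωB97M-V/def2-TZVP//B3LYP-D3(BJ)/def2-SVP in the gas phase that comes to 35.0 kcal/mol.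

A free energy also needs a standard state. The standard state is the concentration or pressure at which every species is agreed to be present when the free energy is quoted. What does the change of standard state give you? It gives a barrier in free energy (low modes after Grimme, 1 M) above the separated molecules at ωB97M-V/def2-TZVP//B3LYP-D3(BJ)/def2-SVP in the gas phase that comes to 33.1 kcal/mol.

Now the starting point of the count. From where else may you count? Counting from the other starting point, the calculation yields a barrier in electronic energy above the complex of the two partners at ωB97M-V/def2-TZVP//B3LYP-D3(BJ)/def2-SVP in the gas phase that comes to 26.0 kcal/mol. In free energy the same starting point leads to a barrier in free energy (low modes after Grimme, 1 atm) above the complex of the two partners at ωB97M-V/def2-TZVP//B3LYP-D3(BJ)/def2-SVP in the gas phase that comes to 27.6 kcal/mol. How far apart do the two zeros lie at the level of the geometry? There, counted from the complex of the two partners the barrier in electronic energy at B3LYP-D3(BJ)/def2-SVP in the gas phase is 5.7 kcal/mol higher than counted from the separated molecules. The depth of the complex is no sharp number here: in a double-zeta basis close partners borrow each other's basis functions, and that lowers both the complex and the transition state by a few kcal/mol against the separated molecules.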